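`N#CC/[CH:2]=[CH:9]/[CH2:4][B:5](Cl)Cl>>N#CC[C@H:2]([CH:9]=[CH2:4])[B:5](Cl)Cl`

`Cl[B:5](Cl)[CH2:4]/[CH:9]=[CH:2]/Cc1ccccc1>>Cl[B:5](Cl)[C@H:2](Cc1ccccc1)[CH:9]=[CH2:4]`

Read from left to right, both reactions drawn here are of one class: each is a 1,3-borotropic shift of an allylboron compound.

The cyanomethyl member and the benzyl member share one core. Each starts from an open chain in which a boron atom, B5, carries two chlorines and sits on the methylene carbon C4. C4 is joined to C9, and C9 is double-bonded to C2. In both reactions the B5-C2 bond forms and the B5-C4 bond breaks, so boron ends up at the far end of the three-carbon unit. C4-C9 rises to a double bond and C9-C2 drops to a single bond. The chlorines stay on boron, and no atom enters or leaves.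

The one thing changed is the group on C2, the atom where the new bond to boron forms. In the cyanomethyl member that group is a methylene carrying a cyano group. In the benzyl member it is a methylene carrying a phenyl ring. The changed group therefore stands directly on a reacting atom, while its own bonds stay as drawn.

Each product is an isomer of its starting material. Boron sits on C2, which also carries the changed group, a hydrogen and a vinyl group made of C9 and C4, with C4 as the terminal methylene.

One set of geometries, from the gas phase, serves both media; no lower barrier is named where the two lie within 1.0 kcal/mol; either member's barrier starts from the reactant at its lowest located minimum; the barriers are given in electronic energy, all of them at B3LYP-D3(BJ)/def2-SVP.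

In the gas phase one finds a barrier of 24.7 kcal/mol for the cyanomethyl member and of 23.6 kcal/mol for the benzyl member: the two lie 1.1 kcal/mol apart, and the benzyl member has the lower barrier.

The barriers in a conductor-like polarizable continuum model of acetonitrile are 22.1 kcal/mol for the cyanomethyl member and 20.5 kcal/mol for the benzyl member: the benzyl member has the lower barrier, by 1.6 kcal/mol.

The barriers move by -2.6 kcal/mol for the cyanomethyl member and by -3.1 kcal/mol for the benzyl member between the gas phase and the conductor-like model of acetonitrile; taken as the benzyl member's barrier less the cyanomethyl member's, the gap is -1.1 kcal/mol in the gas phase and -1.6 kcal/mol in the conductor-like model of acetonitrile, a move of 0.5 kcal/mol.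

For the 130 pairs counted in this class, which 95 reactions make up, 2.6 kcal/mol is the median size of a barrier's move and 0.3 kcal/mol that of a gap's; eight of ten gaps move by 0.5 kcal/mol or less; where the gap is called in the gas phase, in 88 pairs, the order holds in the conductor-like model of acetonitrile in 82, turns in none and is too close to call in 6; this pair is one of those counted.

With a further pair of the class in view, the estimate of the gap in the conductor-like model of acetonitrile is the gap in the gas phase, to within 0.5 kcal/mol in eight cases of ten; a single barrier is another matter: its median move, 2.6 kcal/mol, is at least twice the gap's, 0.3 kcal/mol; what is counted is what the change of medium does to a pair's gap, not the error of the continuum model.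

With 0.5 kcal/mol, the move of this pair's gap lies within the allowance of 0.5 kcal/mol; the order of the two holds, with the benzyl member the lower in the gas phase as in the conductor-like model of acetonitrile.

How often such an estimate holds was counted on some computed cases of the class; for further cases it may hold less often.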